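The bonds to be made and broken in `COC[S@@:2](=O)[O:5][CH2:8][CH:3]=[C:7](C)C>>COC[S:2](=O)(=[O:5])[C:7](C)(C)[CH:3]=[CH2:8]` are C7-S2, which forms, and C8-O5, which breaks. As drawn, from left to right, this step is a [2,3] rearrangement of an allyl sulfinate to an allyl sulfone. On the left stands `COC[S@@:2](=O)[O:5][CH2:8][CH:3]=[C:7](C)C`, in which S2 carries a methoxymethyl group, a doubly bonded oxygen and the singly bonded O5, and is a stereocentre as drawn. O5 is joined to the methylene carbon C8 of an allyl chain. C8 is joined to C3, which bears one hydrogen and is doubly bonded to C7, and C7 carries two methyl groups. On the right stands `[CH2:8]=[CH:3][C:7](C)(C)[S:2](=O)(=[O:5])COC`, a sulfone in which S2 bears the methoxymethyl group, two doubly bonded oxygens, one of them O5, and C7. In this molecule S2 is no stereocentre. C7 carries S2, the two methyl groups and C3, and C8 is now a terminal methylene carbon. O5-S2 rises to a double bond, C3-C8 rises to a double bond, and C7-C3 drops to a single bond. S2, O5, C8, C3 and C7 are the reacting atoms, and at the transition state they form a ring of five atoms. The geometries come from B3LYP-D3(BJ)/def2-SVP and stay the same at both levels; the comparison is of electronic energies in the gas phase; reaction energies are differences between the reactant and the product, each at its lowest located minimum. For this step the calculation gives a reaction energy of -7.7 kcal/mol at M06-2X/def2-TZVP and of -10.0 kcal/mol at ωB97M-V/def2-TZVP; the shift is -2.3 kcal/mol. Within the class, over 98 counted steps, shifts run from -2.4 kcal/mol to -1.8 kcal/mol in eight cases of ten, with a median of -2.1 kcal/mol; this step, one of those counted, lies inside that span. On a further step of the class, the reaction energy at ωB97M-V/def2-TZVP is estimated as the one at M06-2X/def2-TZVP less 2.1 kcal/mol, allowing 0.3 kcal/mol (how far that span reaches from its median); that margin is on the change of level alone. This step by the rule: -7.7 kcal/mol less 2.1 kcal/mol comes to -9.8 kcal/mol, against -10.0 kcal/mol at ωB97M-V/def2-TZVP; the difference, 0.2 kcal/mol, is inside the margin; taken over unchanged, the value at M06-2X/def2-TZVP would lie 2.3 kcal/mol from the one at ωB97M-V/def2-TZVP.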